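Question: for the addition of the azide `COCN=[N+]=[N-]` to the cyclopropene `C1=CC1`, follow the reaction path from the reactant end and say where the transition state lies, what the barrier is, and in what order the new bonds close.

At the reactant end there are two separate molecules. The azide, with its labels `COC[N:9]=[N+:7]=[N-:1]`, carries a chain of three nitrogen atoms: N9 is the one attached to the methoxymethyl group, N7 is the central atom with the formal positive charge, and N1 is the terminal atom with the formal negative charge. The cyclopropene, `C1[CH:8]=[CH:4]1`, is a three-membered carbon ring whose double bond joins C8 and C4; the third ring atom is a methylene group that takes no part. The product `COC[N:9]1[N:7]=[N:1][C@@H:4]2C[C@H:8]12` is bicyclic, and in it the old three-membered ring shares the C8-C4 edge with a new ring of two carbon and three nitrogen atoms.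

Reading the drawn structures against each other gives the list of changes. N9-C8 forms and N1-C4 forms. C8-C4 drops to a single bond, and N9-N7 drops to a single bond as well. The formal charges on N7 and N1 are gone in the product. The reacting atoms N9, N7, N1, C4 and C8 form a ring of five atoms at the transition state.

Three things are open. What do the two ends of the azide look like at the start of the stretch in which the bonds change? Where on that stretch does the energy peak, and how high? Does one of the two new bonds close ahead of the other?

Two conventions come in at this point. For the energies, what follows is electronic energy at B3LYP-D3(BJ)/def2-SVP in the gas phase wherever nothing else is named, with each barrier counted from the complex of the two partners. For the bonds, the bond orders are of Wiberg's kind, in the IAO basis.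

The thing to look at near the start is the pair of gaps between the azide's end atoms and the two alkene carbons. In the calculation, at 3% of the stretch of the path in which the bonds change the electronic energy at B3LYP-D3(BJ)/def2-SVP in the gas phase is 6.8 kcal/mol above the complex of the two partners, with N9-C8 at 2.51 Å (bond order 0.07), N1-C4 at 2.61 Å (0.06).

Next, keep the eye on the same two gaps and go on to the top of the profile. There, at 33% of that stretch the energy is 12.5 kcal/mol, with N9-C8 at 2.22 Å (bond order 0.26), N1-C4 at 2.26 Å (0.27).

The height of that point is the barrier of the step, and the path's own level gives a barrier in electronic energy above the complex of the two partners at B3LYP-D3(BJ)/def2-SVP in the gas phase that comes to 12.5 kcal/mol. A single-point energy on the same geometries yields a barrier in electronic energy above the complex of the two partners at ωB97M-V/def2-TZVP//B3LYP-D3(BJ)/def2-SVP in the gas phase that comes to 16.8 kcal/mol.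

That leaves the question of order between the two new bonds, followed over the whole stretch to the product end. Here the computed bond orders settle it: along the path N1-C4 and N9-C8 change together.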